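How high is the barrier when the thienyl group on boron moves across to palladium? The step is drawn here: `[Pd+:3]([c:1]1scc2c(=O)n(c(=O)[nH:6]c21)CCN1CCN(c2c(OC)cccc2)CC1)(<-[P:5](C)(C)C)<-[OH:7][B-:4]([c:8]1sccc1)(O)[OH:2]>>[Pd:3]([c:8]1sccc1)(<-[P:5](C)(C)C)(<-[OH:7][B:4](O)[OH:2])[c:1]1c2c(c(=O)n(c([nH:6]2)=O)CCN2CCN(c3c(cccc3)OC)CC2)cs1`. The step is the transmetalation of an aryl boronate to palladium. Pd3 holds a thiophene ring fused to a dione ring through C1, and a tail on that dione ring carries a piperazine and a methoxyphenyl group. The source of the energies and coordinates is OrbMol v2, a neural network potential. B4 carries three oxygens, among them O7 on the metal and O2, and the thienyl ring through C8. P5 belongs to trimethylphosphine. At the start C8 is bound to B4 and already reaches the fourth site on Pd3. Pd3-C8 forms and C8-B4 breaks. In the drawn end, palladium holds both thienyl carbons, and boron holds its three oxygens alone.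

The forecaster reasoned that a formal positive charge made the palladium strongly electrophilic, and that O7 staying bound opposite C1 turned the step into a shift within a ring of Pd3, O7, B4 and C8, with no ligand having to leave first. It read the anionic, four-coordinate boron as holding a bond already polarised towards C8, the alpha carbon of an electron-rich thiophene whose pi cloud touched the metal, and it pictured an electrophilic attack at that carbon. It weighed ring strain and the loss of the boron-carbon bond against the gain of neutral trigonal boric acid and a strong metal-aryl bond. It judged that C8, having to sit opposite the phosphorus, would keep the new bond a little long at the saddle point. It set aside the piperazine tail and the dione ring as remote, apart from the electron-poor fused ring keeping palladium electrophilic. From all this it settled on a low barrier and a saddle point between early and central.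

Gas-phase electronic energy is meant, measured from the first minimum. The calculation yields a barrier of 11.1 kcal/mol. The barrier comes from a single initial conformer. On the barrier the forecaster said 9.0 kcal/mol, which is 2.1 kcal/mol too low. The end minus the start comes to -0.8 kcal/mol, and the two count as level. The potential approximates ωB97M-V in def2-TZVPD.

The geometries then trace the path of the thienyl group. Around Pd3, C8 faces P5 and O7 faces C1 at the top of the barrier. At the top of the barrier Pd3-C8 measures 2.13 Å; it is 2.33 Å in the starting form and 2.03 Å in the final form. On the forming bond at the saddle point the forecaster said 2.20 Å, which is 0.07 Å too long. In the starting form C8-B4 is 1.66 Å, at the top of the barrier 2.01 Å. On the breaking bond at the saddle point the forecaster said 1.90 Å, which is 0.11 Å too short.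

The oxygen linking boron and metal follows the transfer. At the top of the barrier B4-O7 stands at 1.47 Å; it is 1.54 Å in the starting form and 1.40 Å in the final form. Pd3-O7 is 2.13 Å in the starting form and 2.16 Å at the top of the barrier. The angle C8-Pd3-O7 passes from 69° through 78° at the top of the barrier to 87°. In the starting form the angle C1-Pd3-O7 is 163°, at the top of the barrier 165°, in the final form 169°. The sum of the three oxygen-boron-oxygen angles at B4 is 330° in the starting form, 344° at the top of the barrier and 360° in the final form. One contact links the fused ring to the boron group. In the starting form H6···O2 is 2.3 Å, at the top of the barrier 2.3 Å, in the final form 2.8 Å. Only this step of the coupling was computed, starting from the bound boronate.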